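`C[C@:3]1(c2ccccn2)[CH2:4][C:8](=O)[O:9]1`

Bonds to track, by label: C4-C8 breaks, C3-O9 breaks, C4-C3 rises to a double bond, and O9-C8 rises to a double bond. Note for later: no pair of atoms that starts out unbonded ends up bonded here, and all four bonds belong to one small ring.

The reactant is `C[C@]1(c2ccccn2)CC(=O)O1`, with the reacting atoms labelled `C[C@:3]1(c2ccccn2)[CH2:4][C:8](=O)[O:9]1`. Walk round the ring: C3, C4, C8, O9, then back to C3. That's a four-membered ring of three carbons and one oxygen. C8 is a carbonyl carbon, with its doubly bonded oxygen outside the ring and O9 as its ring neighbour, which puts an ester group inside the ring. C4 is a plain methylene between C3 and C8, carrying two hydrogens and nothing else.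

All the substitution sits on C3. Besides its two ring neighbours, O9 and C4, it carries a methyl group and a pyridine ring. The pyridine is attached through the carbon next to its nitrogen, which places that nitrogen two bonds from C3. Those four groups are all different, and C3 is drawn as a defined stereocentre.

One molecule goes in and two come out, in one step: `C=C(C)c1ccccn1` and `O=[C:8]=[O:9]`. The labelled alkene is `C[C:3](c1ccccn1)=[CH2:4]`. C3 is now an alkene carbon with three neighbours, holding on to both the methyl group and the pyridine ring, so both end up on the same end of the alkene and the stereocentre is gone. C4 is the other end, a terminal methylene that keeps its two hydrogens. The pyridine ring comes through as drawn, now attached directly to an alkene carbon. C8, O9 and the carbonyl oxygen leave as carbon dioxide, `O=[C:8]=[O:9]`.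

30 reactions that we have computed ourselves make up a card of this reaction's class: each, as drawn, a loss of carbon dioxide from a beta-lactone ([2+2] cycloreversion to an alkene), each with a path that joins its two ends; all of them start from a 4,4-disubstituted beta-lactone, and vary in the group on the ring carbon of the beta-lactone that bears the ring oxygen and a methyl group. A barrier counts from the minimum at the reactant end of the path; all energies are electronic, at ωB97M-V/def2-TZVP//B3LYP-D3(BJ)/def2-SVP in the gas phase. From 36.6 kcal/mol to 41.0 kcal/mol run the middle eight tenths of the card's barriers; the median of all is 38.9 kcal/mol. How far such an estimate carries, the members show: left out in turn and given the median of the others, they are missed by 1.5 kcal/mol on the mean; for 70% of them the estimate lies within two kcal/mol. This reaction's own estimate, made without it, is 38.9 kcal/mol. Computed for this reaction itself, the barrier is 39.4 kcal/mol. Against the card's middle eight tenths this barrier lies inside the span. At 0.5 kcal/mol too low, the estimate's miss is smaller than the card's mean error of 1.5 kcal/mol. At the saddle point, for C4-C8 eight of ten of the card's reactions have 1.69 Å to 1.76 Å, the card estimates 1.73 Å, and the calculation gives 1.71 Å; for C3-O9 eight of ten of the card's reactions have 2.18 Å to 2.29 Å, the card estimates 2.23 Å, and the calculation gives 2.26 Å. By how far its bonds have changed, this is a central transition state.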